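What does this six-membered ring do in this step, and how high is the barrier?

Begin with the groups on the ring in the step as drawn, `CO[C:6]1=[C:5](c2ncco2)[CH2:3][C:2](=O)[O:9][CH2:4]1>>CO[C:6]([C:5](c1ncco1)=[CH2:3])=[CH2:4].O=[C:2]=[O:9]`. On the left stands one six-membered ring, made of five carbons and one oxygen. C6 carries a methoxy group. C5 carries an oxazole ring, joined through the oxazole carbon that lies between its nitrogen and its oxygen. C5 and C6 share the one carbon-carbon double bond of the six-membered ring. Beside C5 sits C3, a methylene carbon, and beside C6 sits C4, another methylene carbon. C3 is bonded to C2, the carbonyl carbon, and C2 is bonded to the ring oxygen O9. O9 is bonded to C4, and that closes the ring. So an ester group lies inside the ring, with C2 and O9 as its ring atoms.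

Now read the right-hand side. Two molecules stand there. One is carbon dioxide, which holds C2, O9 and the carbonyl oxygen. The other is an open chain of four carbons, C4, C6, C5 and C3, with a methylene carbon at each end. The methoxy group is still on C6 and the oxazole ring is still on C5.

Setting the two sides against each other gives the bond changes. Two bonds break, C3-C2 and C4-O9, and these are the two bonds that tie the carbon dioxide unit to the rest of the ring. C3-C5 rises to a double bond, and so does C6-C4, while C5-C6 drops to a single bond. O9-C2 rises to a double bond. No atom carries a formal charge on either side. What remains to ask is the height of the barrier for this step.

Energies are electronic, at B3LYP-D3(BJ)/def2-SVP; the barrier is counted from the minimum at the reactant end of the path; each number in a solvent rests on single points at the gas-phase geometries and is set against the gas phase; 0.5 kcal/mol or less counts as about the same. The calculation gives this step a barrier of 41.0 kcal/mol in the gas phase. The atoms of the oxazole ring carry no labels, and none of its bonds is among those that change. In acetonitrile the conductor-like model lowers the barrier by 3.4 kcal/mol and SMD lowers it by 2.3 kcal/mol. In toluene the conductor-like model lowers the barrier by 1.7 kcal/mol and SMD lowers it by 0.8 kcal/mol. In the conductor-like model the barrier comes out 1.7 kcal/mol lower in acetonitrile than in toluene. By charge is meant the IAO charge. As drawn, the labelled atoms are the ring atoms C2, C3, C4, C5, C6 and O9: at them C3-C2 and C4-O9 break, C3-C5, C6-C4 and O9-C2 each rise to a double bond, and C5-C6 drops to a single bond. At the transition state the labelled atoms bear 0.17 e more charge, signs aside, than at the reactant end of the path. Of every 100 steps computed alike whose labelled atoms bear over 0.10 e more charge, signs aside, at the transition state, acetonitrile in the conductor-like model lowers the barrier in 64, leaves it about the same in 20 and raises it in 16: this step is one of the 64 with the lower barrier; in SMD acetonitrile lowers this step's barrier. B3LYP-D3(BJ)/def2-SVP puts this step's gas-phase barrier too low: on the same geometries ωB97M-V/def2-TZVP gives 48.6 kcal/mol.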